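Here is the whole drawing, and nothing else is on the board yet: `[CH3:6][OH:8].C[C@H](C(F)(F)F)[CH:1]=[O:3]>>[CH2:6]=[O:8].C[C@H](C(F)(F)F)[CH2:1][OH:3]`.

The forecaster pictured a cyclic arrangement of these atoms, with both hydrogens expected to move in one event. The step drawn here, read from left to right, is an uncatalysed transfer of two hydrogens from an alcohol to a carbonyl group. Partner A is `[CH3:6][OH:8]`, which bears H6, C6, O8 and H8, and partner B is `C[C@@H]([CH:1]=[O:3])C(F)(F)F`, which bears C1 and O3.

Let us read the drawing slowly. H6 leaves C6 and lands on C1, and H8 leaves O8 and lands on O3. So H6-C1 and H8-O3 form, H6-C6 and O8-H8 break, C6-O8 rises to a double bond and C1-O3 drops to a single bond. The trifluoromethyl group and a methyl group both stand on the carbon next to C1. That carbon also bears one hydrogen.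

Now we follow the forecaster's argument, one step at a time. The forecaster reasoned that the step would have to pay for two bonds that must break at once. It reasoned that the hydride would have to travel between two carbon centres across a poorly placed oxygen bridge, a mistaken picture, since in such a ring H6 passes directly from C6 to C1. With no metal present, nothing would organize the ring.

The substituents should help somewhat. The forecaster expected the trifluoromethyl group to make C1 more electrophilic and a better acceptor for H6. The methyl group should oppose this only weakly. On the other side, the forecaster thought that C6 would have no donor group to stabilise a developing carbocation-like character, but this overlooks O8, which is such a donor.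

The forecaster judged that the stability lost by the alcohol would be roughly compensated by the reduction of the electron-poor carbonyl partner. It concluded that the step would be close to thermoneutral, which would place the transition state near the midpoint. The forecaster concluded that these arguments would give one figure for the barrier and one length each for H6-C6 and O8-H8.

Now we turn to the calculation and take things in order, geometry before energy. The saddle point it locates has a single imaginary frequency of 1498i cm-1. In that motion, H6-C6 makes up 20% of the stretching of the four forming and breaking bonds in the imaginary mode, and O8-H8 makes up 30% of the stretching of the four forming and breaking bonds in the imaginary mode.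

Take the carbon that gives up H6. The path has H6-C6 at 1.11 Å at the reactant end of the path and H6-C6 at 1.35 Å at the transition state. The forecast of 1.36 Å for H6-C6 came out 0.01 Å too long, which counts as a hit.

The oxygen of partner A comes next, with O8-H8 at 0.97 Å at the reactant end of the path and O8-H8 at 1.19 Å at the transition state. The forecast of 1.20 Å for O8-H8 came out 0.01 Å too long, which counts as a hit. Along the path H6-C6 and O8-H8 change together.

On the receiving side the optimised structure has H6-C1 at 1.34 Å at the transition state and H8-O3 at 1.19 Å. For comparison, we also write down H6-C1 at 1.11 Å at the product end of the path and H8-O3 at 0.97 Å.

Lengths alone give us no common scale for these four bonds, so we add a second measure. Here the bond orders are of Wiberg's kind, in the IAO basis and the charges are IAO charges, at B3LYP-D3(BJ)/def2-SVP. The bond order of H6-C1 at the transition state, 0.47, and that of H8-O3, 0.43, are about the same. The bond order of H6-C6 at the transition state, 0.46, and that of O8-H8, 0.44, are about the same. The two carbon-oxygen bonds of the ring carry a C6-O8 bond order of 1.34 at the transition state and a C1-O3 bond order of 1.32. Scaled against both ends of the path, on average the four forming and breaking bonds stand at 50% of their change in bond order. At the transition state, H6-C1, H8-O3, H6-C6 and O8-H8 are about equally far along.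

Where on the path does that leave the saddle point? The blind forecast that the transition state would be central holds: the saddle point is central. Along the path the bonds change in one stage.

Charge is the other thing we can follow on the board. C6 carries -0.16 e on C6 at the reactant end of the path and 0.01 e on C6 at the transition state. C1 has 0.27 e on C1 at the reactant end of the path and 0.13 e on C1 at the transition state. Counted over whole molecules, partner A has given up 0.22 e of charge at the transition state, and partner B has taken up 0.22 e of charge at the transition state.

That leaves the energy, the last item on our board. Unless something else is named, an energy here is an electronic energy with zero-point energy at B3LYP-D3(BJ)/def2-TZVP on geometries from B3LYP-D3(BJ)/def2-SVP in the gas phase, and a barrier is counted from the separated molecules. For the overall step the calculation puts a reaction energy of 3.0 kcal/mol in electronic energy with zero-point energy between the separate, relaxed molecules of the two sides at B3LYP-D3(BJ)/def2-TZVP//B3LYP-D3(BJ)/def2-SVP in the gas phase. The climb to the saddle point comes out as a barrier of 23.0 kcal/mol in electronic energy with zero-point energy above the separated molecules at B3LYP-D3(BJ)/def2-TZVP//B3LYP-D3(BJ)/def2-SVP in the gas phase. The blind forecast of 34.0 kcal/mol for the barrier in electronic energy with zero-point energy above the separated molecules at B3LYP-D3(BJ)/def2-TZVP//B3LYP-D3(BJ)/def2-SVP in the gas phase came out 11.0 kcal/mol too high.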